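Look at `C[C@:3]1(C2CCC2)[CH2:1][CH:6]=[N:4]1` and you see a four-membered ring with one nitrogen in it. Read it round with me. C3 carries a methyl group and a cyclobutyl group, and no hydrogen. Its neighbour C1 is a methylene carbon. C6 comes next, with one hydrogen, and N4 is double-bonded to C6 and joined to C3, which closes the ring. Now you have the surroundings of the reacting atoms, and here is the step as drawn: `C[C@:3]1(C2CCC2)[CH2:1][CH:6]=[N:4]1>>C/[C:3](C1CCC1)=[N:4]/[CH:6]=[CH2:1]`. As drawn, from left to right, this step is a four-electron ring opening of a 1-azetine.

What has to happen? One bond breaks, C1-C3, and no bond forms between atoms that were apart. C1-C6 rises to a double bond, N4-C3 rises to a double bond, and C6-N4 drops to a single bond. The methyl and cyclobutyl groups stay on C3 throughout. You have three questions to carry along. How far does C1-C3 stretch at the saddle point? Do the other three bonds keep pace with it? Which end of the breaking bond takes up charge?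

By bond order is meant the Wiberg bond order in the IAO basis, by charge the IAO charge, at B3LYP-D3(BJ)/def2-SVP. Start with the length. The calculation has C1-C3 at 1.57 Å at the reactant end of the path and C1-C3 at 2.16 Å at the transition state. C1-C3 stands at 48% of its change in bond order, and the saddle point is central. Now the other three bonds. The same structure has C1-C6 with a bond order of 1.34 at the transition state, N4-C3 with a bond order of 1.29 and C6-N4 with a bond order of 1.59.

What about charge? At the methylene end you find C1 with a charge of -0.30 e at the reactant end of the path and C1 with a charge of -0.39 e at the transition state. At the other end of the breaking bond stand C3 with a charge of 0.16 e at the reactant end of the path and C3 with a charge of 0.21 e at the transition state.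

Is there a resting point on the way? The path runs in one stage.

How high is the climb, then? Here the level is ωB97M-V/def2-TZVP//B3LYP-D3(BJ)/def2-SVP in the gas phase, energies are told in electronic energy and a barrier is measured from the minimum at the reactant end of the path, save where something else is named. The climb comes out as a barrier of 36.8 kcal/mol above the minimum at the reactant end of the path, in electronic energy at ωB97M-V/def2-TZVP//B3LYP-D3(BJ)/def2-SVP in the gas phase. And where does the step end? You finish at a reaction energy of -2.1 kcal/mol between the minima at the two ends of the path, in electronic energy at ωB97M-V/def2-TZVP//B3LYP-D3(BJ)/def2-SVP in the gas phase.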